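Two bonds have to be made in `c1ccc(O[C:10]([CH:8]=[C:5]=[O:4])=[O:1])cc1.CO[C:6]#[CH:2]>>CO[c:6]1[o:1][c:10](Oc2ccccc2)[cH:8][c:5](=[O:4])[cH:2]1`: O1-C6 and C5-C2. The alkyne carbons C6 and C2 add across the two ends of the chain O1, C10, C8, C5. Nothing joined on the left is cut apart on the right, but bonds among these atoms change their order: O1-C10 drops to a single bond, C8-C5 drops to a single bond, and C10-C8 rises to a double bond. C6-C2 starts as the triple bond of the alkyne and ends as a bond of the new ring. That ring has six atoms: O1, C10, C8, C5, C2 and C6. The phenoxy group stands on C10, the methoxy group on C6, and O4 remains on C5.

The step drawn here, read from left to right, is a [4+2] cycloaddition of an alpha-oxoketene with an alkyne to a 4H-pyran-4-one.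

The saddle point and the minima on both sides were optimised at B3LYP-D3(BJ)/def2-SVP in the gas phase; every other level in this discussion is a single point on those geometries. What does removing the dispersion term do to the barrier of this one step? What does exchanging the basis set do? And how high is the saddle point at each level?

One convention applies to what comes next: unless something else is named, an energy here is an electronic energy at B3LYP-D3(BJ)/def2-SVP in the gas phase, and a barrier is counted from the separated molecules.

Start with the dispersion term. At B3LYP-D3(BJ)/def2-SVP, in electronic energy, the D3(BJ) dispersion term lowers the barrier, counted from the separated molecules, by 5.4 kcal/mol.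

Next comes the exchange of the basis set, with the geometries left in place. Set against B3LYP-D3(BJ)/def2-SVP, B3LYP-D3(BJ)/6-31G(d)//B3LYP-D3(BJ)/def2-SVP lowers the barrier, counted from the separated molecules, by 1.4 kcal/mol, both in electronic energy in the gas phase.

Now the barriers themselves, beginning with the level of the geometry. The optimised saddle point carries a barrier of 2.9 kcal/mol in electronic energy above the separated molecules at B3LYP-D3(BJ)/def2-SVP in the gas phase. The single point with the dispersion term removed yields a barrier of 8.3 kcal/mol in electronic energy above the separated molecules at B3LYP/def2-SVP//B3LYP-D3(BJ)/def2-SVP in the gas phase. The remaining single point carries a barrier of 1.5 kcal/mol in electronic energy above the separated molecules at B3LYP-D3(BJ)/6-31G(d)//B3LYP-D3(BJ)/def2-SVP in the gas phase, alongside a barrier of 9.6 kcal/mol in electronic energy above the complex of the two partners at B3LYP-D3(BJ)/6-31G(d)//B3LYP-D3(BJ)/def2-SVP in the gas phase. One caution: in a basis of this size each partner borrows the other's basis functions once the two are close, which lowers the complex and the transition state by a few kcal/mol against the separated molecules (basis-set superposition).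

The two ends of the step can be set side by side in the same way, in the same order of levels. The calculation assigns the step a -60.6 kcal/mol reaction energy in electronic energy between the separate, relaxed molecules of the two sides at B3LYP-D3(BJ)/def2-SVP in the gas phase. Next stands a -54.1 kcal/mol reaction energy in electronic energy between the separate, relaxed molecules of the two sides at B3LYP/def2-SVP//B3LYP-D3(BJ)/def2-SVP in the gas phase. The third level brings a -62.3 kcal/mol reaction energy in electronic energy between the separate, relaxed molecules of the two sides at B3LYP-D3(BJ)/6-31G(d)//B3LYP-D3(BJ)/def2-SVP in the gas phase.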